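Bonds made and broken in `O[C:5](O)=[O:2].C#[C:4][C:6](C)=O>>C#[C:4][C:5](O)(O)[O:2][C:6](C)=O`: C4-C5 and C6-O2 form, C6-C4 breaks. The steps classed with this one are steps that start from two molecules, taken from a public data set and computed anew; they share one pattern of bonds with it: a carbon-carbon bond forms, a carbon-oxygen bond forms, a carbon-carbon bond breaks and a carbon-oxygen double bond becomes a single bond. Membership goes by the changing bonds and by which of them share an atom, not by what else the molecules bear; the largest member has 10 non-hydrogen atoms. Two molecules go in. One is carbonic acid, `[O:2]=[C:5](O)O`: its central carbon C5 carries two hydroxyl groups and a double bond to O2. The other is an alkynyl methyl ketone, `C#[C:4][C:6](C)=O`: its carbonyl carbon C6 carries a methyl group, the carbonyl oxygen and C4. C4 is joined by a triple bond to the terminal alkyne carbon, which bears one hydrogen. O2 starts on the acid, and the carbonyl oxygen on C6 carries no label of its own. C4 leaves C6 and goes over to C5, while C6 takes up O2, and C5-O2 drops to a single bond. At the saddle point the reacting atoms C4, C5, O2 and C6 form a ring of four atoms. The product has the new bonds C4-C5 and C6-O2: C5 now bears the ethynyl group, the two hydroxyl groups and O2, and O2 bridges to C6, now the carbon of an acetyl ester group. Counted from the separated molecules: electronic energies, gas phase, geometries from B3LYP-D3(BJ)/def2-SVP throughout. The barrier of this step: 57.6 kcal/mol at M06-2X/def2-TZVP; 57.1 kcal/mol at ωB97M-V/def2-TZVP; the move, -0.5 kcal/mol. In its class, 73 steps computed alike, the same change comes to +0.9 kcal/mol in the median and to between -0.5 kcal/mol and +1.5 kcal/mol in eight of ten: this step lies at the lower edge of that span. The class's median move, +0.9 kcal/mol, is smaller than the allowance, so it is the allowance that counts; the barrier at ωB97M-V/def2-TZVP of a next step computed alike is estimated by its barrier at M06-2X/def2-TZVP with the class's median added, give or take 1.4 kcal/mol: in the class itself that held for eight of ten or more of the steps. Left as it stands, this step's 57.6 kcal/mol at M06-2X/def2-TZVP lies 0.5 kcal/mol from its barrier at ωB97M-V/def2-TZVP; the sum with the median, 58.5 kcal/mol, is 1.4 kcal/mol off, within the allowance; for this one step adding the median widens the miss. The 73 steps counted include this step.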